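`c1ccc([N+:8](=[CH2:6])[O-:5])cc1.Br[C:9]#[CH:7]>>Br[C:9]1=[CH:7][O:5][N:8](c2ccccc2)[CH2:6]1`

`c1ccc([N+:8](=[CH2:6])[O-:5])cc1.OC[C:9]#[CH:7]>>OC[C:9]1=[CH:7][O:5][N:8](c2ccccc2)[CH2:6]1`

As drawn, from left to right, either reaction is a 1,3-dipolar cycloaddition of a nitrone to an alkyne.

The nitrone is the same in the bromo member and in the hydroxymethyl member: its methylene carbon C6 is doubly bonded to N8, which carries the formal positive charge, a phenyl ring and the formally negative oxygen O5. Each alkyne has a terminal carbon, C7, bearing one hydrogen and triply bonded to C9. In both reactions two bonds form: C6-C9 joins the methylene end of the nitrone to the substituted alkyne carbon, and O5-C7 joins the nitrone oxygen to the terminal alkyne carbon. None is drawn as breaking. C6-N8 drops to a single bond, and C9-C7 drops to a double bond. The group on C9 is what separates the two members. The bromo member has a bromine atom there; the hydroxymethyl member has a methylene carbon bearing a hydroxyl group, attached to C9 through that carbon. Either group stands directly on C9, an atom of the new bond C6-C9. Each product is a neutral five-membered ring made up of C9, C7, O5, N8 and C6, with the phenyl ring on N8 and the bromine atom or the hydroxymethyl group on C9.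

At 1.0 kcal/mol or less a gap counts as too close to call; either member's barrier starts from the separated molecules; the barriers are given in electronic energy, all of them at B3LYP-D3(BJ)/def2-SVP; the energies in both media rest on the geometries optimised in the gas phase. The bromo member's barrier stands at 4.7 kcal/mol and the hydroxymethyl member's at 3.1 kcal/mol in the gas phase; between the two lies a gap of 1.6 kcal/mol, the hydroxymethyl member being the lower. In a conductor-like polarizable continuum model of toluene, the bromo member has a barrier of 6.0 kcal/mol and the hydroxymethyl member one of 5.2 kcal/mol: 0.8 kcal/mol apart, and so too close to call. With the change of medium the bromo member's barrier moves by +1.3 kcal/mol and the hydroxymethyl member's by +2.1 kcal/mol; the hydroxymethyl member's barrier less the bromo member's makes a gap of -1.6 kcal/mol before the change and of -0.8 kcal/mol after, a move of 0.8 kcal/mol. For the 438 pairs counted in this class, which 420 reactions make up, by size, the median move is 2.2 kcal/mol for a barrier and 0.2 kcal/mol for a gap, and eight gaps of ten move by 0.5 kcal/mol or less; of the 285 pairs whose gap is called in the gas phase, the order in the conductor-like model of toluene is the same in 262, the reverse in none and too close to call in 23; this pair is among those counted. When a further pair of the class is taken up, the gap in the gas phase carries over to the conductor-like model of toluene as it is, within 0.5 kcal/mol in eight cases of ten; the barriers themselves move at least twice as far: 2.2 kcal/mol in the median against 0.2 kcal/mol; what is counted is what the change of medium does to a pair's gap, not the error of the continuum model. The gap of this pair moves by 0.8 kcal/mol, which lies beyond the 0.5 kcal/mol that covers eight cases of ten; and the order that is called in the gas phase cannot be called in the conductor-like model of toluene.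

How often such an estimate holds was counted on some computed cases of the class; for further cases it may hold less often.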